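The forecaster's first thought was of a fragmentation that should happen all at once. I write the step down so I can follow it: `C/[C:2](=[N:4]/[H])[CH2:1]O[C:7](O)=[O:8]>>O[C:7]1([OH:8])O[CH2:1]1.C[C:2]#[N:4]`. I read the drawing. C1 is a methylene carbon, bonded to the imine carbon C2 and to the ester oxygen. That oxygen is bonded to C7. If C1 joins C7, a three-membered ring closes. C1-C7 forms and O8-H4 forms. C1-C2 breaks and N4-H4 breaks. What leaves is `CC#N`, and what stays is `OC1(O)CO1`.

Now the forecaster's reasoning. The forecaster reasoned that the strong triple bond of the nitrile would be the only help. It reasoned that the small ring with two hydroxyl groups on one carbon should be costly. The forecaster thought that C7 would have no appetite for a fourth bond, since three oxygens already stabilise it. It expected C1 to swing across a poorly prepared geometry, and it expected H4 to travel through a long arc. The forecaster concluded that the barrier should lie above that of ordinary rearrangements. It expected the products to lie above the reactant, so the transition state should look like the products. The carbon-carbon bond should be stretched beyond a normal single bond there. The proton was expected to be elongated from nitrogen yet still bridging.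

I turn to the calculation. The reacting atoms form a ring of six atoms at the saddle point. I take the carbon-carbon bond to begin with. The optimised reactant has a C1-C2 distance of 1.52 Å at the reactant end of the path. The saddle point shows a C1-C2 distance of 2.20 Å at the transition state. On this length, the forecast of 2.20 Å for C1-C2 came out exactly right, which counts as a hit.

Next the proton. It starts from an N4-H4 distance of 1.03 Å at the reactant end of the path. At the saddle point I find an N4-H4 distance of 1.23 Å at the transition state and an O8-H4 distance of 1.23 Å. The forecast of 1.35 Å for N4-H4 came out 0.12 Å too long, which counts as a hit.

What moves in the mode? The structure has a single imaginary frequency of 1149i cm-1. In it, of the stretching of the four forming and breaking bonds in the imaginary mode, O8-H4 makes up 52%. Also, of the stretching of the four forming and breaking bonds in the imaginary mode, N4-H4 makes up 44%.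

Now the energy. I fix the convention: the level is ωB97M-V/def2-TZVP//B3LYP-D3(BJ)/def2-SVP in the gas phase and the energies are given in electronic energy, unless something else is named; a barrier is counted from the minimum at the reactant end of the path. The climb comes out as a barrier in electronic energy above the minimum at the reactant end of the path at ωB97M-V/def2-TZVP//B3LYP-D3(BJ)/def2-SVP in the gas phase that comes to 79.8 kcal/mol. Against that figure, the blind forecast of 55.0 kcal/mol for the barrier in electronic energy above the minimum at the reactant end of the path at ωB97M-V/def2-TZVP//B3LYP-D3(BJ)/def2-SVP in the gas phase came out 24.8 kcal/mol too low. The far side of the path gives a reaction energy in electronic energy between the minima at the two ends of the path at ωB97M-V/def2-TZVP//B3LYP-D3(BJ)/def2-SVP in the gas phase that comes to 34.8 kcal/mol.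

How far have the bonds come at the top? A word on the measures: the bond orders are of Wiberg's kind, in the IAO basis and the charges are IAO charges, at B3LYP-D3(BJ)/def2-SVP. I go bond by bond. C1-C2 has covered 67% of the way to its product bond order at the transition state. C1-C7 has covered 53% of the way to its product bond order, and O8-H4 has covered 50% of the way to its product bond order. N4-H4 has covered 51% of the way to its product bond order. On average the four forming and breaking bonds stand at 55% of their change in bond order. As to where the saddle point sits: the blind forecast that the transition state would be late does not hold: the saddle point is central.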